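`CC[N+:1](=[CH2:9])[O-:6].S=[C:5]=[N:7]c1ccccc1`

Two bonds have to be made, C9-N7 and O6-C5, and the drawing shows none that breaks outright: `CC[N+:1](=[CH2:9])[O-:6].S=[C:5]=[N:7]c1ccccc1>>CC[N:1]1[CH2:9][N:7](c2ccccc2)[C:5](=S)[O:6]1`. On the left stands `[CH2:9]=[N+:1]([O-:6])CC`, in which N1 carries the ethyl group and a formal positive charge, is double-bonded to the methylene carbon C9 and single-bonded to O6, which carries the formal negative charge. The second partner, `S=[C:5]=[N:7]c1ccccc1`, has C5 in the middle of a chain of sulfur, C5 and N7, double-bonded to both neighbours, and N7 carries the phenyl group. On the right, `CC[N:1]1[CH2:9][N:7](c2ccccc2)[C:5](=S)[O:6]1` holds a ring of five atoms, N1, C9, N7, C5 and O6, with the sulfur still double-bonded to C5 outside it and both formal charges gone. C9-N1 drops to a single bond, and N7-C5 drops to a single bond. The phenyl ring on N7 and the ethyl group on N1 pass through unchanged as drawn.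

As drawn, from left to right, this step is a 1,3-dipolar cycloaddition of a nitrone to an isothiocyanate. This way round at the carbon-nitrogen double bond is one of several ways in which these two partners could add: at either double bond of the isothiocyanate group, and either way round at each; calculation alone does not settle which way such partners take in an experiment.

To follow the atoms along the path, two conventions come in. The level is B3LYP-D3(BJ)/def2-SVP in the gas phase, the energies are given in electronic energy and a barrier is counted from the complex of the two partners, unless something else is named. By bond order is meant the Wiberg bond order in the IAO basis, by charge the IAO charge.

The atom pairs to watch are C9 with N7 and O6 with C5, and in the calculation the point at 24% of the stretch of the path in which the bonds change has an electronic energy at B3LYP-D3(BJ)/def2-SVP in the gas phase of 10.3 kcal/mol above the complex of the two partners, with 2.64 Å for C9-N7 (bond order 0.06), 2.08 Å for O6-C5 (0.22).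

Where does the transition state lie on this path, and how high is it? 51% of the stretch of the path in which the bonds change lies before the transition state. The climb to it comes out as a barrier of 15.2 kcal/mol in electronic energy above the complex of the two partners at B3LYP-D3(BJ)/def2-SVP in the gas phase. Beside it stands a barrier of 14.2 kcal/mol in electronic energy above the complex of the two partners at ωB97M-V/def2-TZVP//B3LYP-D3(BJ)/def2-SVP in the gas phase.

How is that position to be judged from the progress of C9-N7 and O6-C5? Early or late is judged here by the bond orders: on average the two forming bonds have come 39% of their way at the transition state (early under 40%, late over 60%), which makes it early; the place on the way, in per cent of the stretch, is a second measure.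

C9 comes from one partner and N7 from the other, and O6 and C5 likewise come from one partner each. Do the two new bonds change together, or one after the other? Along the path C9-N7 lags behind O6-C5. In figures, O6-C5 has made half of its change by 46% of the stretch of the path in which the bonds change, and C9-N7 has made half of its change by 71% of that stretch. The path runs in one stage.

Back to the atoms C9, N7, O6 and C5, the four that carry the two new bonds: on the computed path, the point at 99% of the stretch of the path in which the bonds change has an electronic energy at B3LYP-D3(BJ)/def2-SVP in the gas phase of 9.5 kcal/mol below the complex of the two partners, with 1.59 Å for C9-N7 (bond order 0.88), 1.38 Å for O6-C5 (1.03). The path goes on beyond the point at 99% of that stretch: the energy there is still 8.8 kcal/mol above the minimum at the product end of the path. The whole step has a reaction energy that comes to -18.3 kcal/mol in electronic energy between the minima at the two ends of the path at B3LYP-D3(BJ)/def2-SVP in the gas phase.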